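Which bonds have to be made and broken in this step, and how high is its barrier?

Start with the bonds to be made and broken, as the labels mark them: `CC[C:5](/[CH:6]=[N:7]/c1ccc(C)cc1)=[N+:1]=[N-:2]>>CC[c:5]1[cH:6][n:7](-c2ccc(C)cc2)[n:2][n:1]1`. The step drawn here, read from left to right, is a ring closure of an alpha-diazoimine to a 1,2,3-triazole.

The one bond that has to be made is N7-N2, and no bond has to be broken outright. The reactant `CC[C:5](/[CH:6]=[N:7]/c1ccc(C)cc1)=[N+:1]=[N-:2]` is an open chain of five reacting atoms: N2, N1, C5, C6 and N7. N2 is the terminal nitrogen of the diazo group and carries the formal negative charge. N1, the central nitrogen, carries the formal positive charge and is doubly bonded to both N2 and C5. C5 bears an ethyl group and is singly bonded to C6. C6 carries one hydrogen and is doubly bonded to N7, the imine nitrogen, and N7 bears a para-tolyl group.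

N2 and N7 are the two ends of the chain. When N7-N2 closes, N7-C6 and C5-N1 drop to single bonds and C6-C5 rises to a double bond. The product `CC[c:5]1[cH:6][n:7](-c2ccc(C)cc2)[n:2][n:1]1` has a new five-membered ring of three nitrogens and two carbons. N7 now bears a bond to N2 beside its para-tolyl group, and the formal charges on N1 and N2 are gone.

The class here is one where one molecule passes through the saddle point; the barriers stand above the minimum at the reactant end of the path, and B3LYP-D3(BJ)/def2-SVP supplied energies, geometries and harmonic frequencies, for an ideal gas at 298.15 K and 1 atm. Zero-point energy, thermal enthalpy and entropy all change on the way up; the first two changes, and minus the temperature times the third, make the electronic barrier a free energy of activation. In free energy the barrier of this step reads 8.8 kcal/mol, in electronic energy 6.8 kcal/mol: they differ by the correction, +2.0 kcal/mol. Four in five of 39 counted steps of the class show a correction from +0.2 kcal/mol to +1.1 kcal/mol, median +0.8 kcal/mol; this step's correction lies over that range. Once 0.8 kcal/mol was added, the electronic barrier came within the margin, 0.6 kcal/mol, of the barrier in free energy in at least four of five counted steps; estimate a further step likewise. On this step the rule predicts 7.6 kcal/mol, the calculation finds 8.8 kcal/mol, 1.2 kcal/mol away, outside the margin.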